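`CC(=O)/[CH:6]=[N+:5](\C)[CH2-:4].C[CH:9]=[CH2:7]>>CC(=O)[C@H:6]1[N:5](C)[CH2:4][C@H:9](C)[CH2:7]1`

`C/[N+:5]([CH2-:4])=[CH:6]\[C:1](C)=O.COC(=O)O[CH:9]=[CH2:7]>>COC(=O)O[C@H:9]1[CH2:4][N:5](C)[C@H:6]([C:1](C)=O)[CH2:7]1`

The pair shown is made of two reactions of a single class: each time, from left to right as drawn, a 1,3-dipolar cycloaddition of an azomethine ylide to an alkene.

Both the methyl member and the methoxycarbonyloxy member have the same azomethine ylide, `[CH2-:4]/[N+:5](C)=[CH:6]/[C:1](C)=O`, on the left-hand side. In it N5 carries a methyl group and the formal positive charge, and stands between C4, a methylene carbon with the formal negative charge, and C6, which bears an acetyl group and has a double bond to N5. Beside the ylide stands an alkene with C7 as its methylene end and C9 as its substituted carbon: `[CH2:7]=[CH:9]C` in the methyl member, `[CH2:7]=[CH:9]OC(=O)OC` in the methoxycarbonyloxy member. The right-hand side of each reaction is one molecule, with a five-membered ring of four carbons and one nitrogen. Two bonds are new on the right-hand side: C6-C7 and C4-C9. The C7-C9 double bond drops to a single bond, the carbon-nitrogen double bond at C6 is a single bond on the right-hand side, and the formal charges on C4 and N5 are gone. The one group that is changed stands on C9: a methyl group in the methyl member, and in the methoxycarbonyloxy member a methoxycarbonyloxy group, bound through an oxygen. On each side this group sits directly on an atom whose bonds change: on the left-hand side C9 is an alkene carbon, on the right-hand side a ring carbon bonded to C4 and C7.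

Two reaction energies within 1.0 kcal/mol of each other are too close to call; otherwise the more negative one is named as the lower; what is compared throughout is the electronic reaction energy in the gas phase; the same structures, those optimised at B3LYP-D3(BJ)/def2-SVP, are used at both levels; a reaction energy is, for both members, the difference between the separate, relaxed molecules of the two sides, left-hand side subtracted from right-hand side.

At M06-2X/def2-TZVP the reaction energy of the methyl member is -56.0 kcal/mol and that of the methoxycarbonyloxy member -56.7 kcal/mol, 0.7 kcal/mol from each other: no lower member is named.

For the reaction energy at ωB97M-V/def2-TZVP the calculation returns -60.8 kcal/mol for the methyl member and -61.9 kcal/mol for the methoxycarbonyloxy member; the difference comes to 1.1 kcal/mol, and the lower value belongs to the methoxycarbonyloxy member.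

The difference, the methoxycarbonyloxy member's reaction energy less the methyl member's, is what a formal exchange would cost or give: the methoxycarbonyloxy member's reaction forwards together with the methyl member's backwards.

The methyl member's reaction energy shifts by -4.8 kcal/mol between M06-2X/def2-TZVP and ωB97M-V/def2-TZVP; the methoxycarbonyloxy member's shifts by -5.2 kcal/mol: the difference goes from -0.7 kcal/mol to -1.1 kcal/mol, a change of 0.4 kcal/mol.

The count for this class covers 603 pairs built from 487 reactions: signs aside, the median is 4.4 kcal/mol for a reaction energy's shift and 0.3 kcal/mol for a difference's change, and 0.7 kcal/mol bounds the change in eight pairs out of ten; a lower member can be named at M06-2X/def2-TZVP in 473 pairs: at ωB97M-V/def2-TZVP the same member is lower in 445, the other in none, and the call is too close in 28; this pair was itself counted for the class.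

Given a further pair from this class, take the difference at ωB97M-V/def2-TZVP to be its value at M06-2X/def2-TZVP: within 0.7 kcal/mol of that value eight times out of ten; in 445 of the 473 ranked pairs the lower member stays the same; one reaction energy alone shifts by 4.4 kcal/mol in the median, at least double the 0.3 kcal/mol of a difference; agreement between the two settings is counted; the accuracy of either level is a separate matter.

Held against that rule, this pair's difference changes by 0.4 kcal/mol, within the rule's 0.7 kcal/mol; and a ranking is possible at ωB97M-V/def2-TZVP (the methoxycarbonyloxy member lower) but not at M06-2X/def2-TZVP.

How often such an estimate holds was counted on some computed cases of the class; for further cases it may hold less often.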